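Which bonds between the labelled atoms have to be made and broken in `COC[C:8]1=[CH:4][C@H:5]2O[C@@H:6]1[CH:9]=[CH:2]2>>COC[C:8]#[CH:4].o1[cH:5][cH:2][cH:9][cH:6]1`?

As drawn, from left to right, this step is a retro-Diels-Alder loss of an alkyne from a 7-oxanorbornadiene to a furan.

Which bonds are lost? C5-C4 breaks and C6-C8 breaks. Both lie at the bridgeheads C5 and C6 of the reactant `COC[C:8]1=[CH:4][C@@H:5]2[CH:2]=[CH:9][C@H:6]1O2`, a bicycle in which three bridges join these two carbons: the oxygen atom, the double bond C8-C4 and the double bond C2-C9.

Which bonds are new? No bond forms between atoms that stand apart on the left. What is new on the product side is a change of order between atoms already joined.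

What becomes of the bridge that leaves? C8-C4 rises to a triple bond, and these two carbons make up the alkyne `C#CCOC`.

What becomes of the rest? It is the furan `[cH:9]1[cH:2][cH:5]o[cH:6]1`, drawn with its double bonds written out: C5-C2 rises to a double bond, C9-C6 rises to a double bond, and C2-C9 drops to a single bond.

What sits at the reacting atoms? C8 carries the methoxymethyl group and C4 carries a hydrogen atom; C5, C6, C2 and C9 each carry a hydrogen atom as well. C6-C8 is the broken bond at the substituted carbon, C5-C4 the one at the other alkyne carbon.

Geometries, harmonic frequencies and energies are all computed at B3LYP-D3(BJ)/def2-SVP in the gas phase; both reaction energies are taken between the separate, relaxed molecules of the two sides, the reactant side's energy being taken off the product side's; throughout this class one molecule becomes two; free energies are for ideal gases at 298.15 K, each species at 1 atm. In electronic energy the reaction energy is 13.9 kcal/mol, in free energy -2.5 kcal/mol: this step's correction comes to -16.4 kcal/mol. By itself the entropy term is -13.9 kcal/mol: each of the two products has translation and rotation of its own, where the one reactant had a single share; the rest of the correction, -2.5 kcal/mol, is zero-point energy and thermal enthalpy.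

Over 8,144 computed steps of every class in which one molecule becomes two (up to 24 non-hydrogen atoms), the corrections have their median at -15.1 kcal/mol; -17.1 kcal/mol to -13.3 kcal/mol holds four in five; for a step whose class is not counted, that gives: electronic reaction energy less 15.1 kcal/mol, margin 2.0 kcal/mol. That margin comes from the steps counted, most of which lose a small molecule, and does not hold for every class: many steps that split a molecule take off about 18 kcal/mol. Set apart as this class, 242 counted steps show a median correction of -15.6 kcal/mol, with -17.3 kcal/mol to -14.8 kcal/mol for four in five; the step told here stands inside that range. The finer rule puts the reaction energy in free energy of a further step of the class at its electronic reaction energy less 15.6 kcal/mol, margin 1.7 kcal/mol, that range's farthest reach from its median; the margins told here describe the correction's spread, not the reaction energy's accuracy.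

Here the rule by the count of molecules yields -1.2 kcal/mol and the calculation -2.5 kcal/mol: a gap of 1.3 kcal/mol, inside that rule's margin of 2.0 kcal/mol. The class's rule yields 13.9 kcal/mol less 15.6 kcal/mol, that is -1.7 kcal/mol, and leaves 0.8 kcal/mol to the computed -2.5 kcal/mol: inside the class's margin of 1.7 kcal/mol; of the two the class's rule lands nearer.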